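`N#Cc1ccc(/[CH:8]=[O+:6]/[BH3-:4])cc1`

A benzene ring bearing a cyano group sits on C8, and a boron atom with three hydrogens sits on O6, as drawn in `N#Cc1ccc(/[CH:8]=[O+:6]/[BH3-:4])cc1>>N#Cc1ccc([CH2:8][O:6][BH2:4])cc1`.

The step drawn here, read from left to right, is a hydride shift from boron to carbon in the Lewis adduct of a borane and a carbonyl compound.

What is the reactant? It is the single molecule `N#Cc1ccc(/[CH:8]=[O+:6]/[BH3-:4])cc1`. C8 bears one hydrogen and the benzene ring, and a double bond joins it to O6. The cyano group stands on the ring at the position para to C8. O6 bears a formal positive charge and is joined by a single bond to B4. B4 bears a formal negative charge and three hydrogens, and H4 is the one of these that moves.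

Which bonds change between the named atoms? B4-H4 breaks and H4-C8 forms, and these two bonds share the atom H4. C8-O6 drops to a single bond. The link between O6 and B4 stands as a single line on both sides of the drawing.

What stays as it was? The benzene ring and its cyano group are the same in both structures. The hydrogen that C8 bears from the outset stays on C8, and the two unnamed hydrogens stay on B4. The whole change lies within one molecule, and no second molecule enters or leaves.

What is new in the product, `N#Cc1ccc([CH2:8][O:6][BH2:4])cc1`? The new bond is H4-C8, and the formal charges are gone from the drawing. C8 now bears two hydrogens, the benzene ring and O6. O6 links C8 to B4 through two single bonds, and B4 now bears two hydrogens.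

Counted from the reactant at its lowest located minimum: electronic energies, gas phase, geometries from B3LYP-D3(BJ)/def2-SVP throughout. At B3LYP-D3(BJ)/def2-SVP this step's barrier is 15.4 kcal/mol, at B3LYP-D3(BJ)/def2-TZVP 14.5 kcal/mol: a move by -0.9 kcal/mol. For that change the class's median is -0.8 kcal/mol over 120 steps computed alike; eight of ten lie between -1.4 kcal/mol and -0.3 kcal/mol; this step lies inside that span. In eight of ten or more of these steps the class's median, added to the barrier at B3LYP-D3(BJ)/def2-SVP, gave the barrier at B3LYP-D3(BJ)/def2-TZVP to within 0.6 kcal/mol: on a next step of the class computed alike allow for that much. On this step itself 15.4 kcal/mol with the median added gives 14.6 kcal/mol, 0.1 kcal/mol from the 14.5 kcal/mol at B3LYP-D3(BJ)/def2-TZVP: within that allowance; with nothing added the two barriers lie 0.9 kcal/mol apart; this step is itself among the 120 steps counted.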